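Student: Given only the two drawn structures, how do I work out where the saddle point of this ring opening sits and how high it is?

Here is the problem as it is set. The reaction is `[H]/N=C(/C)[CH:9]1/[C:6](=N/[H])[CH2:5]1>>[H]/N=C(/C)[C:9](/[CH:6]=N/[H])=[CH2:5]`. What follows is electronic energy at B3LYP-D3/TZVP in the gas phase wherever nothing else is named, with each barrier counted from the reactant as the data set optimised it on its own. The energies are the RGD1 data set's own, at B3LYP-D3/TZVP; the set assigned the saddle point to this reaction with a trained classifier and reports no path followed from it at a DFT level; bond orders and charges are ours, at B3LYP-D3(BJ)/def2-SVP on the data set's geometries. Wanted are the barrier and the lengths of C6-H9, C9-H9 and C6-C5 at the transition state.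

Begin with what the drawing shows. The reactant holds a ring of three carbon atoms, C9, C6 and C5. C9 bears H9 and an imine group that also carries a methyl group. C6 is itself an imine carbon, doubly bonded to nitrogen outside the ring. C5 is a methylene group. In the product the ring is gone. C6-C5 breaks, C9-H9 breaks, and C6-H9 forms. C9-C5 rises to a double bond. In the product C5 is a terminal methylene group. The reacting atoms H9, C9, C6 and C5 form a ring of four atoms at the transition state.

What would a solver think before seeing any number? The forecaster reasoned that opening a small ring while a hydrogen shifts between neighbouring carbons should be costly. It reasoned that the carbon frame would be stretched while the hydrogen would bridge two carbons. The forecaster thought that the imine at the ring carbon could take up electron density from the breaking ring bond. It expected the other imine to conjugate with the new double bond, and it expected a stabilised product to bring the barrier down. The forecaster pictured the breaking ring bond as well extended, and it expected the hydrogen to lie close to the middle between its two carbons.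

Now the height. The calculation gives a barrier in electronic energy at B3LYP-D3/TZVP in the gas phase (above the reactant as the data set optimised it on its own) that comes to 75.2 kcal/mol. On the height: the blind forecast of 45.0 kcal/mol for the barrier in electronic energy at B3LYP-D3/TZVP in the gas phase (above the reactant as the data set optimised it on its own) came out 30.2 kcal/mol too low. For the balance of the two sides the calculation gives a -17.1 kcal/mol reaction energy in electronic energy at B3LYP-D3/TZVP in the gas phase (between the molecules of the two sides, each as the data set optimised it on its own). The back reaction faces a reverse barrier in electronic energy at B3LYP-D3/TZVP in the gas phase (above the product as the data set optimised it on its own) that comes to 92.3 kcal/mol.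

Next, the geometry of the four reacting atoms. The calculation finds lengths of 1.50 Å for C6-H9 and 1.26 Å for C9-H9 and 2.51 Å for C6-C5 at the transition state. On the hydrogen's new bond: the forecast of 1.45 Å for C6-H9 came out 0.05 Å too short, which counts as a hit. On the ring bond: the forecast of 2.20 Å for C6-C5 came out 0.31 Å too short.

How far has each bond changed in that one picture? A word on the scale: bond orders are Wiberg bond orders in the IAO basis and charges are IAO charges, at B3LYP-D3(BJ)/def2-SVP on the data set's geometries. For the ring bond, C6-C5 has made 65% of its change in bond order at the transition state. For the two bonds to hydrogen, C6-H9 has made 36% of its change in bond order, and C9-H9 has made 42% of its change in bond order. Set side by side, C6-C5 is further along than C6-H9 at the transition state, and C6-C5 is further along than C9-H9 at the transition state. The remaining carbon pair appears as C9-C5 with a bond order of 1.32 at the transition state. As to position, on average the three forming and breaking bonds stand at 48% of their change in bond order, and the saddle point is central.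

In short: a barrier of 75.2 kcal/mol in electronic energy at B3LYP-D3/TZVP in the gas phase (above the reactant as the data set optimised it on its own); C6-H9 at 1.50 Å and C9-H9 at 1.26 Å and C6-C5 at 2.51 Å at the transition state.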